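`C[C:3](=[O:8])[CH2:2][B:9](c1ccncc1)c1ccncc1`

The bonds in question are B9-O8 and B9-C2, and the reaction as drawn is `C[C:3](=[O:8])[CH2:2][B:9](c1ccncc1)c1ccncc1>>C[C:3]([O:8][B:9](c1ccncc1)c1ccncc1)=[CH2:2]`. As drawn, from left to right, this step is a 1,3-shift of boron from carbon to oxygen in an alpha-boryl ketone.

The molecule on the left is a ketone. Its carbonyl carbon C3 is double-bonded to O8 and carries a methyl group and the methylene carbon C2. That methylene carbon links C3 to B9, which makes the boron atom a neutral centre with three carbon partners: C2 and two pyridine rings. The two rings are alike. Each has six ring atoms, five carbons and one nitrogen, and it is attached through the carbon across the ring from its nitrogen.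

The molecule on the right is a boron enolate, an isomer of the ketone. B9 passes from C2 to O8: B9-O8 forms and B9-C2 breaks. C2-C3 rises to a double bond, and C3-O8 drops to a single bond. C2 is now a methylene end with the two hydrogens as its remaining partners. C3 is an alkene carbon bearing the methyl group and O8. O8 now bridges C3 and B9 through two single bonds. The partners of B9 on this side are O8 and the two pyridine rings, two carbons and one oxygen in all. Neither molecule carries a formal charge as drawn.

Reaction energies are differences between the reactant and the product, each at its lowest located minimum; the geometries come from B3LYP-D3(BJ)/def2-SVP and stay the same at both levels; all energies are electronic energies in the gas phase. For this step the calculation gives a reaction energy of -17.8 kcal/mol at M06-2X/def2-TZVP and of -15.3 kcal/mol at ωB97M-V/def2-TZVP; the shift is +2.5 kcal/mol. In this class, with 68 steps counted, the shift has a median of +2.8 kcal/mol, eight of ten from +2.5 kcal/mol to +3.6 kcal/mol; among those counted, this step lies at the lower end of that span. As to a further step of the class, the estimate of the reaction energy at ωB97M-V/def2-TZVP is the value at M06-2X/def2-TZVP plus 2.8 kcal/mol, allowing 0.8 kcal/mol, as far as that span reaches from the median; the margin tells how well the one level can stand in for the other in this class, not how accurate either is. For this step the rule yields -17.8 kcal/mol plus 2.8 kcal/mol, that is -15.0 kcal/mol, against -15.3 kcal/mol at ωB97M-V/def2-TZVP; the difference, 0.3 kcal/mol, is inside the margin.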